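At the reactant end of the path, before any bond has started to change, the five reacting atoms stand in an open chain: `Cc1ccc(/[N:5]=[CH:2]/[C:6](C)=[N+:4]=[N-:1])cc1`. In chain order they are N5, C2, C6, N4 and N1. The other end of the path is `Cc1ccc(-[n:5]2[cH:2][c:6](C)[n:4][n:1]2)cc1`. As drawn, from left to right, this step is a ring closure of an alpha-diazoimine to a 1,2,3-triazole.

Read along the chain, the reactant holds two groups. N5-C2 is the double bond of the imine, and C6, N4 and N1 make up the diazo group, in which C6 is doubly bonded to N4 and N4 is doubly bonded to N1. N4 carries the formal positive charge and N1 the formal negative charge. C2-C6 is drawn as a single bond and joins the two groups. N5 bears the aryl group, a benzene ring with a methyl group at the position opposite N5. C2 bears one hydrogen atom. C6 bears a methyl group. N4 and N1 carry no substituent, and N1 stands at the open end of the chain, with N5 at the other end.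

Joining these two chain ends closes the ring. One bond forms, N5-N1, and none breaks. No atom leaves and no hydrogen atom moves, so reactant and product are isomers. With the triazole written in localised bonds, C2-C6 rises to a double bond, and N5-C2 and C6-N4 each drop to a single bond. N4-N1 is drawn as a double bond on both sides of the arrow. The product as drawn has no formal charges. The aryl group stays on N5, which is now bonded to C2, to N1 and to the aryl carbon. The hydrogen atom stays on C2 and the methyl group stays on C6. Going round the product ring, the atoms read N5, C2, C6, N4 and N1, and then N5 again. The triazole is a five-membered ring of three nitrogen atoms and two carbon atoms.

Energies are electronic, at B3LYP-D3(BJ)/def2-SVP in the gas phase, counted from the minimum at the reactant end of the path; how far a bond has come means the share made of its change in Wiberg bond order between the path's two ends. The step has a barrier of 6.6 kcal/mol and a reaction energy of -21.5 kcal/mol. At the saddle point N5-N1 measures 2.31 Å (bond order 0.29). The forming bond has come 19% of its way at the saddle point; the 54 steps of its class computed alike show a median of 20%, eight of ten between 16% and 23%: this step lies inside that span. Halved at the median of their reaction energies, -22.4 kcal/mol, these steps show a median of 19% at the saddle points of the more downhill half and of 21% in the other half: in this class the bonds have come less far at the saddle points of the more downhill steps; this step is of the less downhill half. Beside two other classes computed alike, from the most downhill on, each with its median reaction energy and the median of how far the bonds have come at its saddle points: 274 steps of the kind a retro-Diels-Alder loss of dinitrogen from a 3,6-dihydropyridazine to a diene: -31.5 kcal/mol, 38%; this step's own class, 54 steps: -22.4 kcal/mol, 20%; 284 steps of the kind a four-electron ring opening of a 1-azetine: -6.2 kcal/mol, 46%.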